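I start with the drawing: `CC[N+:9](=[CH2:7])[C-:4](C#N)[C:2](COC)=[O:8]>>CC[N:9]1[CH2:7][O:8][C:2](COC)=[C:4]1C#N`. N9 carries an ethyl group and the formal positive charge, and it is double-bonded to C7, a bare methylene end. C4, next to N9, carries the formal negative charge and the cyano group. C2 sits beside C4, carries the methoxymethyl group and is double-bonded to O8. One bond forms: C7-O8. N9-C7 drops to a single bond. C2-O8 drops to a single bond. C4-C2 rises to a double bond. The formal charges are gone on the right, and the product holds a five-membered ring. As drawn, from left to right, this step is a ring closure of an acyl azomethine ylide to a 4-oxazoline.

What do I want to know? How high is the barrier? How far does that number move when I change the kind of energy? From where is it counted?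

I need a yardstick before I quote anything. Here the level is ωB97M-V/def2-TZVP//B3LYP-D3(BJ)/def2-SVP in the gas phase, energies are told in electronic energy and a barrier is measured from the reactant at its lowest located minimum, save where something else is named.

I begin with the bare electronic energy, where the calculation gives a 7.8 kcal/mol barrier at ωB97M-V/def2-TZVP//B3LYP-D3(BJ)/def2-SVP in the gas phase, in electronic energy, above the reactant at its lowest located minimum. Zero-point energy is the next term, and with it I write down a 7.6 kcal/mol barrier at ωB97M-V/def2-TZVP//B3LYP-D3(BJ)/def2-SVP in the gas phase, in electronic energy with zero-point energy, above the reactant at its lowest located minimum. Going from electronic energy to electronic energy with zero-point energy at B3LYP-D3(BJ)/def2-SVP in the gas phase moves the barrier, counted from the reactant at its lowest located minimum, by 0.2 kcal/mol: the two values count as about the same. I move on to enthalpy and note a 7.2 kcal/mol barrier at ωB97M-V/def2-TZVP//B3LYP-D3(BJ)/def2-SVP in the gas phase, in enthalpy, above the reactant at its lowest located minimum. Going from electronic energy to enthalpy at B3LYP-D3(BJ)/def2-SVP in the gas phase moves the barrier, counted from the reactant at its lowest located minimum, by 0.6 kcal/mol: the two values count as about the same. Free energy is next, and the harmonic count has a 7.6 kcal/mol barrier at ωB97M-V/def2-TZVP//B3LYP-D3(BJ)/def2-SVP in the gas phase, in free energy (harmonic, 1 atm), above the reactant at its lowest located minimum.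

Now the soft vibrations. The treatment of low modes after Grimme places each vibration's entropy between that of a harmonic oscillator and that of a free rotor, closer to the rotor the softer the vibration, while zero-point energy and enthalpy stay harmonic. With that treatment I note a 7.8 kcal/mol barrier at ωB97M-V/def2-TZVP//B3LYP-D3(BJ)/def2-SVP in the gas phase, in free energy (low modes after Grimme, 1 atm), above the reactant at its lowest located minimum.

The standard state is my last switch. In the harmonic count I take a 7.6 kcal/mol barrier at ωB97M-V/def2-TZVP//B3LYP-D3(BJ)/def2-SVP in the gas phase, in free energy (harmonic, 1 M), above the reactant at its lowest located minimum. With the low modes after Grimme I take a 7.8 kcal/mol barrier at ωB97M-V/def2-TZVP//B3LYP-D3(BJ)/def2-SVP in the gas phase, in free energy (low modes after Grimme, 1 M), above the reactant at its lowest located minimum.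

Now the zero. From where is the climb counted? A single molecule goes in. The minimum at the reactant end of the path is a starting point of its own, and from there I read a 7.8 kcal/mol barrier at ωB97M-V/def2-TZVP//B3LYP-D3(BJ)/def2-SVP in the gas phase, in electronic energy, above the minimum at the reactant end of the path.

Where does the step lead? The closure has a reaction energy of -1.6 kcal/mol at B3LYP-D3(BJ)/def2-SVP in the gas phase, in electronic energy, between the minima at the two ends of the path. The same closure has a reaction energy of -7.6 kcal/mol at ωB97M-V/def2-TZVP//B3LYP-D3(BJ)/def2-SVP in the gas phase, in electronic energy, between the minima at the two ends of the path.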